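In `CC(=O)OC[C@H:4](C(C)C)[C:5](=O)[CH:7]=[N+:2]=[N-:9]>>CC(=O)OC[C@H:4](C(C)C)[CH:7]=[C:5]=O.[N:2]#[N:9]`, C4 is a saturated carbon that bears one hydrogen, an isopropyl group and a methylene group, and the methylene group carries an acetate ester through its oxygen. C4 is bound to the carbonyl carbon C5. On the other side of C5 stands C7, which bears one hydrogen and the diazo group. C7 is doubly bound to N2, which carries the formal positive charge, and N2 is doubly bound to the terminal N9, which carries the formal negative charge. The starting molecule is an open chain with no ring, and its only carbonyl carbons are C5 and the one of the acetate ester. The reaction takes the diazo group off the chain: C7-N2 breaks, and N2 and N9 leave as a neutral molecule of dinitrogen with a triple bond between them. At the carbon skeleton, C4-C5 breaks and C4-C7 forms, which moves C4 from the carbonyl carbon over to its neighbour. The organic product is a ketene: C5-C7 rises to a double bond, C5 now bears only C7 and its oxygen, each by a double bond, and C7 bears C4 and one hydrogen.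

We have computed 47 reactions of this reaction's class ourselves and counted them into a card (the numbers of one class's reactions, counted together); as drawn, each of them is a Wolff rearrangement; these reactions all start from a diazoketone whose carbonyl carbon is bound to a CH2 group or a saturated CH group. At ωB97M-V/def2-TZVP//B3LYP-D3(BJ)/def2-SVP in the gas phase, all energies are electronic; a barrier counts from the minimum at the reactant end of the path. 33.9 kcal/mol is the card's median barrier, and 32.7 kcal/mol to 37.0 kcal/mol holds eight of ten of its barriers. On its own members, one left out at a time, the card's estimate errs by 1.4 kcal/mol on the mean and stays within two kcal/mol for 81% of them. For this reaction, left out of the count, the card says 33.9 kcal/mol. For this reaction the calculation gives a barrier of 33.0 kcal/mol. This reaction's barrier falls inside the span of eight of ten of the card's barriers. The estimate missed by 0.9 kcal/mol, too high; that is smaller than the card's mean error of 1.4 kcal/mol. At the saddle point, in eight of ten of the card's reactions C4-C7 measures between 2.21 Å and 2.28 Å; the card's estimate is 2.24 Å, the calculated length 2.21 Å; in eight of ten of the card's reactions C4-C5 measures between 1.59 Å and 1.66 Å; the card's estimate is 1.61 Å, the calculated length 1.59 Å; in eight of ten of the card's reactions C7-N2 measures between 2.09 Å and 2.22 Å; the card's estimate is 2.15 Å, the calculated length 2.17 Å.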